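Start with what the forecaster could see, and what it could not. It had the drawing of the step, the bonds that change, the level and the medium, and it had no number from the calculation. You get the same view, so look at the drawing yourself: `C[O:4][C@@:6]([O-:3])([C:5](C)=[O:9])[CH:1]1OCCO1>>C[O:4][C:6](=[O:3])[C@@:5](C)([O-:9])[CH:1]1OCCO1`.

As drawn, from left to right, this step is a 1,2-shift of a carbon group in the alkoxide adduct of an aliphatic 1,2-diketone, the migration step of the benzilic ester rearrangement.

What can you read off the structures? On the left, C6 carries O3, which bears the negative charge, along with the methoxy oxygen O4, the acetyl carbon C5 and C1. C1 is a ring carbon flanked by two ring oxygens. On the right, C1 is bonded to C5, O9 bears the negative charge, and C6 is the carbon of a methyl ester. C1-C5 forms and C6-C1 breaks, while O3-C6 rises to a double bond and C5-O9 drops to a single bond.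

Now, what would you reason from this alone? The forecaster reasoned that the alkoxide lone pair would push C1 off C6 and across to C5, with O9 taking up the charge. It reasoned that trading a ketone carbonyl for an ester carbonyl should make the step clearly exothermic. The forecaster concluded that such a step should have an early transition state. It expected the forming C1-C5 to be still long and the breaking C6-C1 to be stretched only modestly. And the height of the barrier? The forecaster thought that the two ring oxygens would make C1 a middling migrator. It reasoned that the alkoxide push and the electrophilic ketone partner should hold the barrier down. It guessed one figure for the barrier and one distance for each of the two bonds.

Now you can put all of that beside the calculation. The level is ωB97M-V/def2-TZVP//B3LYP-D3(BJ)/ma-def2-SVP (with p functions on hydrogen) in a conductor-like polarizable continuum model of water and the energies are given in electronic energy, unless something else is named; a barrier is counted from the minimum at the reactant end of the path; the geometries were optimised in that medium too.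

How high is the climb? The calculation finds a 24.7 kcal/mol barrier in electronic energy above the minimum at the reactant end of the path at ωB97M-V/def2-TZVP//B3LYP-D3(BJ)/ma-def2-SVP (with p functions on hydrogen) in a conductor-like polarizable continuum model of water. The blind forecast of 14.0 kcal/mol for the barrier in electronic energy above the minimum at the reactant end of the path at ωB97M-V/def2-TZVP//B3LYP-D3(BJ)/ma-def2-SVP (with p functions on hydrogen) in a conductor-like polarizable continuum model of water lies 10.7 kcal/mol under the calculated value. The step also comes with a -8.9 kcal/mol reaction energy in electronic energy between the minima at the two ends of the path at ωB97M-V/def2-TZVP//B3LYP-D3(BJ)/ma-def2-SVP (with p functions on hydrogen) in a conductor-like polarizable continuum model of water.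

What does the saddle point look like? The optimised structure has a single imaginary frequency of 256i cm-1, and the path runs in one stage.

Take the breaking bond. The path opens with a C6-C1 distance of 1.56 Å at the reactant end of the path, and the saddle point has a C6-C1 distance of 2.14 Å at the transition state. The forecast of 2.00 Å for C6-C1 is 0.14 Å shorter than the calculated value and counts as a hit.

Turn to the new bond, and you meet a C1-C5 distance of 2.31 Å, on the way to a C1-C5 distance of 1.56 Å at the product end of the path. The blind forecast of 2.20 Å for C1-C5 at the transition state is 0.11 Å shorter than the calculated value and counts as a hit.

What moves in the imaginary mode? Of the stretching of the two forming and breaking bonds in the imaginary mode, C6-C1 makes up 77%.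

How far have the bonds come? The charges are IAO charges and the bond orders are of Wiberg's kind, in the IAO basis, at B3LYP-D3(BJ)/ma-def2-SVP (with p functions on hydrogen). The saddle point shows C1-C5 with a bond order of 0.22 at the transition state and C6-C1 with a bond order of 0.34. Around them stand the carbon-oxygen bonds, with O3-C6 with a bond order of 1.42, C5-O9 with a bond order of 1.51 and O4-C6 with a bond order of 0.94.

Put that as progress along the way: C6-C1 has covered 62% of the way to its product bond order, and C1-C5 has covered 24% of the way to its product bond order. The two forming and breaking bonds have made 43% of their change in bond order on average, with a synchronicity of 0.55 at the transition state. C6-C1 is further along than C1-C5 at the transition state, and along the path C6-C1 changes before C1-C5.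

As to the place of the saddle point on the path, the blind forecast that the transition state would be early does not hold: the saddle point is central.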